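Look at the drawing before you think about any energy. Here is the hydrogen member: `[CH2:1]=[CH:2][CH:3]=[CH2:5].CN(C)C(=O)C[CH:6]=[O:8]>>CN(C)C(=O)C[C@@H:6]1[CH2:1][CH:2]=[CH:3][CH2:5][O:8]1`. You have a diene whose two ends are C1 and C5, and an aldehyde whose carbon C6 and oxygen O8 take up those ends. C6 carries a methylene with the dimethylamide group on it. What has to happen? C1-C6 forms and C5-O8 forms, while C1-C2, C3-C5 and C6-O8 drop to single bonds and C2-C3 rises to a double bond. The product is a ring of six atoms.

Now the one change. The bromo member takes `[CH2:1]=[CH:2]/[CH:3]=[CH:5]/Br` as its diene, and the aldehyde stays as it was. Where does the new group sit? Bromine replaces a hydrogen on C5, right on an atom that gains a bond. In the product that carbon carries both bromine and O8.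

What should bromine do to the barrier? The forecaster reasoned that its lone pairs would donate weakly into the diene and push some density toward C1. It argued that the inductive pull would lower the occupied pi system and leave the diene a poorer nucleophile toward C6. The forecaster concluded that this pull should outweigh the donation. The forecaster expected the hydrogen member to have the lower barrier. It judged that the two effects would partly cancel in the gap between the members.

Here the level is ωB97M-V/def2-TZVP//B3LYP-D3(BJ)/def2-SVP in the gas phase, energies are told in electronic energy and a barrier is measured from the separated molecules, save where something else is named. The members are compared by their exo transition states, and the endo ones are left out. The blind forecast that the hydrogen member would have the lower barrier holds: the barrier in electronic energy above the separated molecules at ωB97M-V/def2-TZVP//B3LYP-D3(BJ)/def2-SVP in the gas phase for the hydrogen member, 23.7 kcal/mol, is lower than that for the bromo member, 25.6 kcal/mol. On the size of the difference, the blind forecast of 1.5 kcal/mol for the gap by which the hydrogen member would lie below the other, both barriers taken in electronic energy above the separated molecules at ωB97M-V/def2-TZVP//B3LYP-D3(BJ)/def2-SVP in the gas phase, came out 0.4 kcal/mol too small, which counts as a hit. As a plain difference between the two members, the barrier in electronic energy above the separated molecules at ωB97M-V/def2-TZVP//B3LYP-D3(BJ)/def2-SVP in the gas phase of the bromo member lies 1.9 kcal/mol above that of the hydrogen member.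

What do you find at the two transition states? The charges are IAO charges and the bond orders are of Wiberg's kind, in the IAO basis, at B3LYP-D3(BJ)/def2-SVP. Begin on the carbon that carries the change, with C5-O8: the share of its change in bond order that C5-O8 has made at the transition state of the hydrogen member, 36%, is larger than that at the transition state of the bromo member, 30%. And the charge on C5 itself? The charge on C5 at the transition state of the bromo member, -0.07 e, is more positive than that at the transition state of the hydrogen member, -0.13 e.

Now move to the other end of the diene, to C1-C6 and the atoms around it: the two members are about the same in the share of its change in bond order that C1-C6 has made, the charge on C1, the charge on C6 and the charge on O8, all at the transition state. Set the two forming bonds of one transition state beside each other, and you find that at the transition state of the bromo member, C1-C6 is further along than C5-O8. Where on the path do these saddle points sit? The transition state is central in both members.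

Where does the step end? The reaction energy in electronic energy between the separate, relaxed molecules of the two sides at ωB97M-V/def2-TZVP//B3LYP-D3(BJ)/def2-SVP in the gas phase for the hydrogen member, -28.3 kcal/mol, is higher than that for the bromo member, -34.8 kcal/mol.

And what about the barriers from the method that gave you the structures? The barrier in electronic energy above the separated molecules at B3LYP-D3(BJ)/def2-SVP in the gas phase for the bromo member, 20.6 kcal/mol, is higher than that for the hydrogen member, 17.2 kcal/mol.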